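Here is today's case, so copy it down: `COC(=O)[C:4]#[N+:6][N-:9]C.OC[C:7]#[CH:5]>>COC(=O)[c:4]1[n:6][n:9](C)[c:7](CO)[cH:5]1`.

The forecaster thought at once of a linear dipole with C4 and N9 at its ends. That dipole would add across the triple bond of the other molecule.

Read the drawing with me before we go on. C4 carries the ester group, N6 stands between C4 and N9, and N9 carries the methyl group. In the second molecule, C5 is the terminal carbon with its hydrogen, and C7 carries the hydroxymethyl group. Which bonds must you draw in? C4-C5 forms and N9-C7 forms. Now count the atoms of the drawn product, and you find a five-membered ring.

The step drawn here, read from left to right, is a 1,3-dipolar cycloaddition of a nitrile imine to an alkyne.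

Partner A is `C[N-:9][N+:6]#[C:4]C(=O)OC`, which bears C4, N6 and N9, and partner B is `[CH:5]#[C:7]CO`, which bears C5 and C7.

So what did the forecaster make of the two ends? The forecaster reasoned that the ester group would pull electron density out of the dipole. It concluded that C4 would be the more electrophilic end. The forecaster judged that the hydroxymethyl group would perturb the alkyne only weakly. It inferred that C5 should be the more nucleophilic carbon.

And how long would the two contacts be at the top of the path? The forecaster expected C4-C5 to be the shorter of the two. It argued that N9 would be the less electrophilic terminus and that C7 would be the more substituted carbon. It expected N9-C7 to stay the longer contact. Both contacts should remain long against their final values, you would hear from the same forecaster.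

What about the energy? The forecaster reasoned that the new ring would make the step strongly exothermic. It guessed a figure for the barrier above the complex of the two partners. It judged that so strong a release of energy should place the transition state early.

Now leave the forecast and open the calculation. Where do the two new bonds finish? The path closes with a C4-C5 distance of 1.42 Å at the product end of the path and an N9-C7 distance of 1.37 Å.

Now go up to the saddle point of the path. The optimised structure has a single imaginary frequency of 328i cm-1. Take the carbon-carbon contact there, and you read a C4-C5 distance of 2.17 Å at the transition state. The forecast of 2.20 Å for C4-C5 turned out 0.03 Å too long, which counts as a hit.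

Turn to the nitrogen-carbon contact, and you read an N9-C7 distance of 2.77 Å. The forecast of 2.55 Å for N9-C7 turned out 0.22 Å too short.

What does the imaginary mode itself do? Of the stretching of the two forming bonds in the imaginary mode, C4-C5 makes up 86%.

How high is the climb? You need the convention for that: here the level is ωB97M-V/def2-TZVP//B3LYP-D3(BJ)/def2-SVP in the gas phase, energies are told in electronic energy and a barrier is measured from the complex of the two partners, save where something else is named. For the step as a whole, the calculation has a -110.1 kcal/mol reaction energy at ωB97M-V/def2-TZVP//B3LYP-D3(BJ)/def2-SVP in the gas phase, in electronic energy, between the minima at the two ends of the path. Now the climb itself, level by level: one set of structures, the saddle point and the minima on both sides as optimised at B3LYP-D3(BJ)/def2-SVP, gives a barrier in electronic energy above the complex of the two partners in the gas phase of 8.5 kcal/mol at B3LYP-D3(BJ)/def2-SVP, 10.4 kcal/mol at B3LYP-D3(BJ)/def2-TZVP, 9.3 kcal/mol at PBE0-D3(BJ)/def2-TZVP, 12.7 kcal/mol at ωB97X-D/6-311+G(d,p) and 12.4 kcal/mol at ωB97M-V/def2-TZVP. The blind forecast of 13.0 kcal/mol for the barrier in electronic energy above the complex of the two partners at ωB97M-V/def2-TZVP//B3LYP-D3(BJ)/def2-SVP in the gas phase turned out 0.6 kcal/mol too high, which counts as a hit.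

What does each partner pay to reach its shape at the top? The electronic distortion energy of partner B at B3LYP-D3(BJ)/def2-SVP in the gas phase, 4.3 kcal/mol, is smaller than that of partner A, 11.4 kcal/mol. Next comes an electronic interaction energy of -18.6 kcal/mol between the two distorted partners at the transition state at B3LYP-D3(BJ)/def2-SVP in the gas phase.

Which pairing of frontier orbitals lies closer? The gap from the HOMO of partner B to the LUMO of partner A at B3LYP-D3(BJ)/def2-SVP, 6.2 eV, is smaller than the gap from the HOMO of partner A to the LUMO of partner B at B3LYP-D3(BJ)/def2-SVP, 7.0 eV.

One question remains for you: where on the path does this structure stand? You need a definition here as well. By bond order is meant the Wiberg bond order in the IAO basis, by charge the IAO charge, at B3LYP-D3(BJ)/def2-SVP. The two new bonds appear as C4-C5 with a bond order of 0.27 at the transition state and N9-C7 with a bond order of 0.11. In the same structure you also find C4-N6 with a bond order of 1.97 and C5-C7 with a bond order of 2.62. Now put these on a scale: C4-C5 has covered 20% of the way to its product bond order, and N9-C7 has covered 9% of the way to its product bond order. On average the two forming bonds stand at 15% of their change in bond order. Along the path the bonds change in one stage. Along the path C4-C5 changes before N9-C7. The blind forecast that the transition state would be early holds: this is an early transition state.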